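What do these two molecules become, and which bonds are new on the product side?

Start with the groups at the reacting atoms, as drawn: `Br[C:1]#[N+:3][O-:6].COC[CH:9]=[CH2:4]>>COC[C@H:9]1[O:6][N:3]=[C:1](Br)[CH2:4]1`.

As drawn, from left to right, this step is a 1,3-dipolar cycloaddition of a nitrile oxide to an alkene.

In `[O-:6][N+:3]#[C:1]Br`, C1 bears a bromine atom and is triple-bonded to N3, which carries the positive charge, and O6 on N3 carries the negative one. In `[CH2:4]=[CH:9]COC`, the double bond C4-C9 has a methylene end at C4, while C9 bears one hydrogen and a methoxymethyl group. The product `COC[C@@H:9]1[CH2:4][C:1](Br)=[N:3][O:6]1` is a single neutral molecule with a ring of five atoms: O6, N3, C1, C4 and C9. Two bonds form, C1-C4 and O6-C9. C4-C9 drops to a single bond, and C1-N3, triple on the left, is a double bond on the right.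

The geometries come from B3LYP-D3(BJ)/def2-SVP and stay the same at both levels; electronic energies in the gas phase are used throughout; by reaction energy is meant the difference between the separate, relaxed molecules of the two sides.

This step's reaction energy reads -53.7 kcal/mol at B3LYP-D3(BJ)/def2-SVP and -60.7 kcal/mol at ωB97M-V/def2-TZVP, a shift of -7.0 kcal/mol.

Among the 1,539 steps counted for this class, shifts run from -9.6 kcal/mol to -5.8 kcal/mol in eight cases of ten, with a median of -7.2 kcal/mol; this step, one of those counted, lies inside that span.

As to a further step of the class, the reaction energy at ωB97M-V/def2-TZVP is estimated as the one at B3LYP-D3(BJ)/def2-SVP less 7.2 kcal/mol, allowing 2.4 kcal/mol (how far the span above reaches from its median); the margin tells how well the one level can stand in for the other in this class, not how accurate either is.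

On this step: -53.7 kcal/mol less 7.2 kcal/mol gives -60.9 kcal/mol; at ωB97M-V/def2-TZVP the calculation gives -60.7 kcal/mol, a gap of 0.2 kcal/mol, inside the margin.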